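What could the forecaster see, and what could it not? The forecaster had the drawn structures and the list of changing bonds to go on, and it had no computed number of any kind. The step as drawn is `CC[CH:1]=[C:2]=O.CCC=[C:4]=[O:6]>>CC/C=[C:4]1/[C@H:1](CC)[C:2](=O)[O:6]1`. As drawn, from left to right, this step is a [2+2] cycloaddition of two ketenes to a 4-alkylidene beta-lactone (the diketene type). Partner A is `CCC=C=O`, which bears C1 and C2, and partner B is `CCC=C=O`, which bears C4 and O6. The two molecules are identical as drawn: an ethyl group stands on a carbon that is doubly bonded to a central carbon, and that central carbon is doubly bonded to oxygen. The drawn product holds a four-membered ring. C1-C4 and C2-O6 are the two new bonds.

What can be argued from this alone? The forecaster reasoned that the end carbon C1 of partner A would attack the central carbon C4 of partner B. It reasoned that O6 would then swing in toward C2. The forecaster expected C1-C4 to be the tighter contact at the saddle point and C2-O6 to be the looser one. The forecaster judged that one bond partly made and the other only starting would place the transition state centrally. The forecaster thought that oxygen taking up negative charge and the ethyl group feeding C1 would ease the climb, and it guessed a barrier on that reasoning.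

A sceptic begins by asking whether there is a genuine saddle to talk about. The search ends at a structure with a single imaginary frequency of 298i cm-1. How long, then, is the carbon-carbon contact? The optimised structure has a C1-C4 distance of 1.69 Å at the transition state. The forecast of 2.05 Å for C1-C4 is 0.36 Å longer than the calculated value. Set beside it stands a C1-C4 distance of 1.51 Å at the product end of the path.

And the carbon-oxygen contact? The same structure has a C2-O6 distance of 2.44 Å at the transition state. The forecast of 2.50 Å for C2-O6 is 0.06 Å longer than the calculated value and counts as a hit. The comparison figure is a C2-O6 distance of 1.39 Å at the product end of the path.

Distances alone leave open how much bonding exists at each contact, and that needs a measure of its own. Here the bond orders are of Wiberg's kind, in the IAO basis and the charges are IAO charges, at B3LYP-D3(BJ)/def2-SVP. The calculation assigns a C1-C4 bond order of 0.67 at the transition state and a C2-O6 bond order of 0.14. The two bonds that were already there carry a C1-C2 bond order of 1.22 and a C4-O6 bond order of 1.46. How far have the new contacts come on their way? C1-C4 has made 68% of its change in bond order, and C2-O6 has made 13% of its change in bond order. On average the two forming bonds stand at 40% of their change in bond order.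

Now the position of the saddle along the path. The blind forecast that the transition state would be central holds: the saddle point is central.

How is the work divided between the two contacts? C1-C4 is further along than C2-O6 at the transition state, and the structure has a synchronicity of 0.33 at the transition state. Along the path C1-C4 changes before C2-O6. Is there a stop on the way? The path runs in one stage.

Has charge passed from one molecule to the other? Partner A has given up 0.46 e of charge at the transition state, and partner B has taken up 0.46 e of charge at the transition state. Do the frontier orbitals single out one direction of flow? The gap from the HOMO of partner A to the LUMO of partner B at B3LYP-D3(BJ)/def2-SVP, 5.3 eV, and the gap from the HOMO of partner B to the LUMO of partner A at B3LYP-D3(BJ)/def2-SVP, 5.3 eV, are about the same.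

What remains is the energy, and for that the terms must be fixed: unless something else is named, an energy here is an electronic energy at M06-2X/def2-TZVP on geometries from B3LYP-D3(BJ)/def2-SVP in the gas phase, and a barrier is counted from the separated molecules. Where do the two ends of the step lie relative to each other? The calculation places a -30.8 kcal/mol reaction energy in electronic energy between the separate, relaxed molecules of the two sides at M06-2X/def2-TZVP//B3LYP-D3(BJ)/def2-SVP in the gas phase on the step.

What does it cost to bring the partners into shape? The electronic distortion energy of partner A at B3LYP-D3(BJ)/def2-SVP in the gas phase, 11.2 kcal/mol, is smaller than that of partner B, 28.3 kcal/mol. The balance with their attraction can be checked term by term: the 11.2 kcal/mol of electronic energy to distort partner A, the 28.3 kcal/mol of electronic energy to distort partner B and the electronic interaction energy of -22.5 kcal/mol between them add up to the barrier of 17.0 kcal/mol in electronic energy above the separated molecules at B3LYP-D3(BJ)/def2-SVP in the gas phase.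

Last comes the height of the climb itself. The calculation arrives at a barrier in electronic energy above the separated molecules at M06-2X/def2-TZVP//B3LYP-D3(BJ)/def2-SVP in the gas phase that comes to 18.8 kcal/mol. The blind forecast of 24.0 kcal/mol for the barrier in electronic energy above the separated molecules at M06-2X/def2-TZVP//B3LYP-D3(BJ)/def2-SVP in the gas phase lies 5.2 kcal/mol over the calculated value.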